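`CO/[CH:7]=[CH:8]/[CH:1]=[CH:3]/COC/[CH:5]=[CH:9]/C`

C7 carries a methoxy group and stands at one end of the four-carbon chain C7, C8, C1, C3, whose double bonds are C7-C8 and C1-C3. C3, at the other end, carries a methylene group that leads through an oxygen and a second methylene group to C5. C5 is doubly bonded to C9, and C9 carries a methyl group. The step as drawn is `CO/[CH:7]=[CH:8]/[CH:1]=[CH:3]/COC/[CH:5]=[CH:9]/C>>CO[C@H:7]1[C@H:9](C)[C@H:5]2COC[C@H:3]2[CH:1]=[CH:8]1`.

The step drawn here, read from left to right, is an intramolecular Diels-Alder reaction.

Two bonds form, C3-C5 and C7-C9. The drawn product has a six-membered carbon ring fused to a five-membered ring that holds the oxygen. C1-C8 rises to a double bond, while C3-C1, C8-C7 and C5-C9 each drops to a single bond.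

The forecaster reasoned that the C5-C9 alkene would bring no activating group, only the methyl on C9. It thought the pairing poorly matched, and it expected the barrier to pay for that. The forecaster mistakenly held that the methoxy group should make C7 the most eager carbon of the chain (such a donor in fact makes C3 the more nucleophilic end), but thought the methyl on C9 should hinder the contact with C7. The forecaster reasoned that the tether would hold C3 and C5 close from the start. It expected C3-C5 to change before C7-C9. The forecaster assumed a single passage in one stage with no intermediate. It expected the transition state to be central.

Unless something else is named, barriers are counted from the minimum at the reactant end of the path and given in electronic energy, in the gas phase, at B3LYP-D3(BJ)/def2-SVP. For the bonds, the charges are IAO charges and the bond orders are of Wiberg's kind, in the IAO basis.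

Where does the transition state lie? 46% of the stretch of the path in which the bonds change lies before the transition state. The atoms to watch are C3, C5, C7 and C9. 46% into the stretch of the path in which the bonds change, the electronic energy at B3LYP-D3(BJ)/def2-SVP in the gas phase stands at 20.7 kcal/mol above the minimum at the reactant end of the path; C3-C5 is 2.15 Å long (bond order 0.40), C7-C9 is 2.28 Å long (0.34).

The calculation gives a barrier that comes to 25.5 kcal/mol above the minimum at the reactant end of the path, in electronic energy at ωB97M-V/def2-TZVP//B3LYP-D3(BJ)/def2-SVP in the gas phase. The optimised path itself shows a barrier that comes to 20.7 kcal/mol above the minimum at the reactant end of the path, in electronic energy at B3LYP-D3(BJ)/def2-SVP in the gas phase. The blind forecast of 27.0 kcal/mol for the barrier in electronic energy above the minimum at the reactant end of the path at B3LYP-D3(BJ)/def2-SVP in the gas phase turned out 6.3 kcal/mol too high.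

How far have the forming bonds come at the transition state? The blind forecast that the transition state would be central does not hold: early or late is judged here by the bond orders: on average the two forming bonds have come 38% of their way at the transition state (early under 40%, late over 60%), which makes it early; the place on the way, in per cent of the stretch, is a second measure.

Do C3-C5 and C7-C9 change together or one after the other? C3-C5 reaches half of its change at 52% of the stretch of the path in which the bonds change, and C7-C9 reaches half of its change at 56% of that stretch. The blind forecast that C3-C5 would change before C7-C9 along the path has the numbers leaning in its favour: they put C3-C5 ahead, though not by enough on every measure for a firm call.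

The course of the path as a whole: the forecast that the path would run in one stage holds: along the path the bonds change in one stage.

C3, C5, C7 and C9 are the atoms to watch once more. 74% into the stretch of the path in which the bonds change, the electronic energy at B3LYP-D3(BJ)/def2-SVP in the gas phase stands at 6.3 kcal/mol above the minimum at the reactant end of the path; C3-C5 is 1.83 Å long (bond order 0.80), C7-C9 is 1.98 Å long (0.72). The path goes on beyond the point at 74% of that stretch: the energy there is still 37.5 kcal/mol above the minimum at the product end of the path. The calculation puts the step at a reaction energy of -31.2 kcal/mol between the minima at the two ends of the path, in electronic energy at B3LYP-D3(BJ)/def2-SVP in the gas phase.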